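In the step `CC(C)Oc1cccc(-[n:9]2[n:3][n:1][c:8](C)[n:5]2)c1>>CC(C)Oc1cccc([N-:9][N+:5]#[C:8]C)c1.[N:1]#[N:3]`, which bonds change, and how high is its barrier?

The aryl group sits on N9 and the methyl group on C8, and these are the only two substituents on the tetrazole ring of `Cc1nnn(-c2cccc(OC(C)C)c2)n1`. The step drawn here, read from left to right, is a loss of dinitrogen from a 2,5-disubstituted tetrazole to a nitrile imine.

The reactant's ring has five members, four nitrogens and one carbon. Going round it, the atoms run N9, N3, N1, C8, N5 and back to N9. N9 carries a benzene ring, and on that benzene ring an isopropoxy group stands meta to N9. C8 carries the methyl group, while N3, N1 and N5 carry no substituent. Between the two substituted ring atoms, N9 and C8, stands N5 alone on one side and the neighbouring pair N3 and N1 on the other.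

Two bonds break: C8-N1 and N9-N3. Those two breaks take N3 and N1 out of the ring as one unit, and no new bond forms between atoms that were apart. The unit that leaves is `[N:1]#[N:3]`, with N3-N1 drawn as a triple bond. The other product, `C[C:8]#[N+:5][N-:9]c1cccc(OC(C)C)c1`, is an open chain. Its N9 keeps the aryl group and bears a formal negative charge, its N5 bears a formal positive charge, and its C8 keeps the methyl group and is joined to N5 by a triple bond.

Gas phase, electronic energies, barriers from the minimum at the reactant end of the path; the geometries come from B3LYP-D3(BJ)/def2-SVP. +7.5 kcal/mol: by so much this step's barrier moves from B3LYP-D3(BJ)/def2-SVP, 39.5 kcal/mol, to ωB97M-V/def2-TZVP, 47.0 kcal/mol. The class's own record, 40 steps computed alike: a median move of +7.5 kcal/mol, eight of ten from +7.2 kcal/mol to +7.8 kcal/mol: this step lies inside that span. The barrier at B3LYP-D3(BJ)/def2-SVP with the class's median added came within 0.3 kcal/mol of the barrier at ωB97M-V/def2-TZVP in eight of ten or more of these steps: allow for as much on a next step of the class. On this step itself 39.5 kcal/mol with the median added gives 47.0 kcal/mol, 0.0 kcal/mol from the 47.0 kcal/mol at ωB97M-V/def2-TZVP: within that allowance.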